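Look first at what sits on the reacting atoms: `c1coc(/[CH:2]=[CH:4]/[CH:1]=[CH2:3])c1.CCC[CH:8]=[O:9]>>CCC[C@@H:8]1[CH2:3][CH:1]=[CH:4][C@@H:2](c2ccco2)[O:9]1`. The diene end C2 carries the furan ring, and the other diene end, C3, is a plain methylene. C8 is the aldehyde carbon with a propyl chain on it, and O9 is the aldehyde oxygen.

The step drawn here, read from left to right, is a hetero-Diels-Alder reaction of a diene with a heterodienophile.

Two new bonds form, C3-C8 and C2-O9, and the product is a six-membered ring holding O9. C8-O9 drops to a single bond, C4-C2 and C3-C1 drop to single bonds, and C1-C4 rises to a double bond.

From these structures the forecaster reasoned that a plain aliphatic aldehyde with no catalyst would be a poor partner for the diene. The forecaster expected the furan ring to help at C2. That help should be partly offset by lost conjugation between the furan and the diene. The forecaster concluded that the aldehyde would be the main cost in the barrier. For the reaction energy, the forecaster reasoned that two pi bonds would be traded for two single bonds. It thought that the strong carbon-oxygen pi bond would shrink the driving force, and that losing the conjugation between furan and diene would shrink it further. The forecaster expected a reaction that would still run downhill.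

Before any figure, a word on how to read them: unless the sentence names something else, read every energy as electronic energy at ωB97M-V/def2-TZVP on geometries from B3LYP-D3(BJ)/def2-SVP in the gas phase and every barrier as measured from the separated molecules. The calculation puts the saddle point at a 26.5 kcal/mol barrier at ωB97M-V/def2-TZVP//B3LYP-D3(BJ)/def2-SVP in the gas phase, in electronic energy, above the separated molecules. The blind forecast of 26.0 kcal/mol for the barrier in electronic energy above the separated molecules at ωB97M-V/def2-TZVP//B3LYP-D3(BJ)/def2-SVP in the gas phase proved 0.5 kcal/mol too low, which counts as a hit.

A synthetic chemist wants to see what happens to that figure as the bookkeeping changes. The first correction gives a 28.7 kcal/mol barrier at ωB97M-V/def2-TZVP//B3LYP-D3(BJ)/def2-SVP in the gas phase, in electronic energy with zero-point energy, above the separated molecules. The next one gives a 27.7 kcal/mol barrier at ωB97M-V/def2-TZVP//B3LYP-D3(BJ)/def2-SVP in the gas phase, in enthalpy, above the separated molecules. The free energy of activation is the gap in free energy between the saddle point and the separated starting molecules, at a stated temperature and standard state. Counted that way, the step has a 41.8 kcal/mol barrier at ωB97M-V/def2-TZVP//B3LYP-D3(BJ)/def2-SVP in the gas phase, in free energy (harmonic, 1 atm), above the separated molecules. Changing the treatment of the low modes gives a 42.8 kcal/mol barrier at ωB97M-V/def2-TZVP//B3LYP-D3(BJ)/def2-SVP in the gas phase, in free energy (low modes after Grimme, 1 atm), above the separated molecules. Changing the standard state as well gives a 40.9 kcal/mol barrier at ωB97M-V/def2-TZVP//B3LYP-D3(BJ)/def2-SVP in the gas phase, in free energy (low modes after Grimme, 1 M), above the separated molecules. The harmonic counterpart is a 39.9 kcal/mol barrier at ωB97M-V/def2-TZVP//B3LYP-D3(BJ)/def2-SVP in the gas phase, in free energy (harmonic, 1 M), above the separated molecules.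

Now keep the structures and swap the method: on the geometries optimised at B3LYP-D3(BJ)/def2-SVP, the saddle point's and those of the minima on both sides, the barrier in electronic energy above the separated molecules in the gas phase comes to 21.4 kcal/mol at B3LYP-D3(BJ)/def2-SVP, 20.4 kcal/mol at B3LYP-D3(BJ)/6-31G(d), 27.6 kcal/mol at M06-2X/def2-TZVP, 27.5 kcal/mol at ωB97X-D/def2-TZVP and 26.5 kcal/mol at ωB97M-V/def2-TZVP. Shift by shift, with B3LYP-D3(BJ)/def2-SVP as the reference, M06-2X/def2-TZVP//B3LYP-D3(BJ)/def2-SVP gives a barrier, counted from the separated molecules, that is 6.2 kcal/mol higher, in electronic energy in the gas phase. In the same way, with B3LYP-D3(BJ)/def2-SVP as the reference, ωB97X-D/def2-TZVP//B3LYP-D3(BJ)/def2-SVP gives a barrier, counted from the separated molecules, that is 6.1 kcal/mol higher, in electronic energy in the gas phase. To finish the methods, with B3LYP-D3(BJ)/def2-SVP as the reference, B3LYP-D3(BJ)/6-31G(d)//B3LYP-D3(BJ)/def2-SVP moves the barrier, counted from the separated molecules, by no more than 1.0 kcal/mol, in electronic energy in the gas phase: the two values count as about the same.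

That leaves the question of where the step leads. The step has a reaction energy of -18.8 kcal/mol at ωB97M-V/def2-TZVP//B3LYP-D3(BJ)/def2-SVP in the gas phase, in electronic energy, between the minima at the two ends of the path. It shows a reaction energy of -14.5 kcal/mol at B3LYP-D3(BJ)/def2-SVP in the gas phase, in electronic energy, between the minima at the two ends of the path. The calculation also finds a reaction energy of -24.1 kcal/mol at ωB97M-V/def2-TZVP//B3LYP-D3(BJ)/def2-SVP in the gas phase, in electronic energy, between the separate, relaxed molecules of the two sides. The blind forecast of -16.0 kcal/mol for the reaction energy in electronic energy between the separate, relaxed molecules of the two sides at ωB97M-V/def2-TZVP//B3LYP-D3(BJ)/def2-SVP in the gas phase proved 8.1 kcal/mol too high.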